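`N#[C:2][N:4](O)[CH:6]=[O:8]`

The ring in which the bonds change has four atoms, C2, N4, C6 and O8, and it stands at the saddle point of this step: `N#[C:2][N:4](O)[CH:6]=[O:8]>>N#[C:2][O:8]/[CH:6]=[N:4]/O`. The bonds that change in this step: a carbon-oxygen bond forms, a carbon-nitrogen bond breaks, a carbon-nitrogen single bond becomes a double bond and a carbon-oxygen double bond becomes a single bond; the members of its class, steps that start from one molecule, drawn from two public data sets and recomputed here, share this pattern. The sorting looks at the changing bonds and at which of them share an atom, at nothing beyond in the molecule; the members hold up to 10 non-hydrogen atoms.

The reactant is a formamide with two further groups on its nitrogen. N4 carries three single bonds: one to the formyl carbon C6, one to the cyano carbon C2 and one to a hydroxyl group. C6 bears one hydrogen and a double bond to O8, while C2 bears a triple bond to the terminal nitrogen of the cyano group. As drawn, C2, N4, C6 and O8 make up an open chain, with C2 and O8 at its two ends, and the structure carries no formal charge. The two sides of the arrow hold the same atoms, and one molecule gives one molecule. The cyano group is bonded to N4 on the left of the arrow and to O8 on the right. The new bond C2-O8 forms between the two ends of the chain, and N4-C2 breaks. N4-C6 rises to a double bond, and C6-O8 drops to a single bond. In the product, O8 bears the cyano group and a single bond to C6, which bears its hydrogen, and N4 bears the hydroxyl group and the double bond to C6.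

Measured from the minimum at the reactant end of the path, the two barriers share one level, B3LYP-D3(BJ)/def2-SVP, which also gave geometries and harmonic frequencies; the gas counts as ideal, 1 atm, 298.15 K; in this class one molecule passes through the saddle point. From electronic to Gibbs free energy a barrier adds three changes: zero-point energy, thermal enthalpy, and entropy times minus the temperature. A correction of -1.3 kcal/mol leads from this step's barrier of 56.5 kcal/mol in electronic energy to 55.2 kcal/mol in free energy. 111 of this class's steps give a median correction of -2.3 kcal/mol; their middle four fifths span -3.1 kcal/mol to -1.1 kcal/mol; the step told here lies inside that range. The rule to carry over: electronic barrier less 2.3 kcal/mol gives the barrier in free energy, within 1.2 kcal/mol for at least four in five counted steps. 56.5 kcal/mol less 2.3 kcal/mol leaves 54.2 kcal/mol; computed: 55.2 kcal/mol; the gap, 1.0 kcal/mol, lies inside the margin.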